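Which groups sit at the reacting atoms of this step, and which bonds are new on the product side?

Read the groups off the drawing: `O=c1o[cH:5][cH:9][c:2](-c2ccccc2)[cH:8]1.CO[C:1]#[CH:7]>>CO[C:1]1=[CH:7][C@@H:5]2OC(=O)[C@H:8]1[C:2](c1ccccc1)=[CH:9]2`. As drawn, from left to right, this step is a Diels-Alder reaction of a 2-pyrone with an alkyne.

On the left, the pyrone `O=c1[cH:8][c:2](-c2ccccc2)[cH:9][cH:5]o1` is a six-membered ring of five carbons and one oxygen, and one of those carbons is a carbonyl carbon bonded to the ring oxygen. C5 is the ring carbon on the other side of that oxygen, and it carries a hydrogen. C8 carries a hydrogen too and is bonded to the carbonyl carbon. C2, next to C8, bears the phenyl group, and C9, between C2 and C5, carries a hydrogen. The alkyne `[CH:7]#[C:1]OC` has two carbons joined by a triple bond: C1 bears the methoxy group through its oxygen, and C7 bears a hydrogen.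

On the right stands one molecule, `CO[C:1]1=[CH:7][C@H:5]2[CH:9]=[C:2](c3ccccc3)[C@@H:8]1C(=O)O2`, a bicycle with C5 and C8 as its bridgeheads. Three bridges join them: the ring oxygen with the carbonyl carbon, C9 with C2, and C7 with C1. The new bonds are C8-C1 and C5-C7. No bond between two atoms is gone. Within the former pyrone ring, C8-C2 drops to a single bond, C9-C5 drops to a single bond, and C2-C9 rises to a double bond. C1-C7, a triple bond on the left, is a double bond on the right. In the product, C5 carries the ring oxygen, C7, C9 and a hydrogen, while C8 carries the carbonyl carbon, C1, C2 and a hydrogen.

A reaction energy is the difference between the separate, relaxed molecules of the two sides; all energies are electronic energies in the gas phase; one set of geometries, optimised at B3LYP-D3(BJ)/def2-SVP, serves both levels. For this step the calculation gives a reaction energy of -48.7 kcal/mol at B3LYP-D3(BJ)/def2-SVP and of -41.7 kcal/mol at B3LYP-D3(BJ)/def2-TZVP; that is a shift of +7.0 kcal/mol. For this class (389 counted steps), the median shift is +7.0 kcal/mol, with eight of ten between +6.3 kcal/mol and +8.0 kcal/mol; this step, one of those counted, lies inside that span. Given a further step of the class, its reaction energy at B3LYP-D3(BJ)/def2-SVP plus 7.0 kcal/mol stands for the one at B3LYP-D3(BJ)/def2-TZVP, give or take 1.0 kcal/mol (how far that span reaches from its median); such a margin covers the move from one level to the other and says nothing of the error left at the second. Worked on this step, -48.7 kcal/mol plus 7.0 kcal/mol makes -41.7 kcal/mol: the value at B3LYP-D3(BJ)/def2-TZVP, to the tenth. This step's reaction energy is better taken from ωB97M-V/def2-TZVP, which on the same geometries gives -50.6 kcal/mol.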